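What happens to the bonds in this step, and how high is its barrier? Let us start from the drawing: `CC[C@@H:9]([CH2:6]C1CC1)[N+:7](C)(C)[O-:5]>>CC/[CH:9]=[CH:6]\C1CC1.C[N:7](C)[OH:5]`. The step drawn here, read from left to right, is a Cope elimination. C9 is a stereocentre: it carries an ethyl group, one hydrogen and the nitrogen N7, and it is bonded to C6. C6 is a methylene carbon that bears a cyclopropyl group, a three-membered ring, and two hydrogens, one of them the named H6. N7 bears two methyl groups and the oxygen O5. N7 has a positive formal charge, O5 a negative one, and the molecule as a whole is neutral. Now the drawn changes: H6-O5 forms, H6-C6 breaks, and C9-N7 breaks. Two neutral molecules result. In one, C6-C9 rises to a double bond, each of these two carbons bears one hydrogen, and the ethyl and cyclopropyl groups stand cis across it. In the other, N7 keeps its two methyl groups and O5 now bears the former H6. Counted from the reactant at its lowest located minimum: electronic energies, gas phase, geometries from B3LYP-D3(BJ)/def2-SVP throughout. 17.2 kcal/mol at B3LYP-D3(BJ)/def2-SVP, 19.2 kcal/mol at B3LYP-D3(BJ)/def2-TZVP: this step's barrier moves by +2.0 kcal/mol between the two. In its class the 81 steps computed alike have a median move of +2.8 kcal/mol; eight of ten moves range from +1.5 kcal/mol to +3.7 kcal/mol: this step lies inside that span. The B3LYP-D3(BJ)/def2-TZVP barrier of a next step computed alike is estimated from its B3LYP-D3(BJ)/def2-SVP barrier by adding the class's median, and 1.3 kcal/mol is the allowance: in eight of ten cases or more a counted step stayed within the allowance. With nothing added this step's barriers at B3LYP-D3(BJ)/def2-SVP and at B3LYP-D3(BJ)/def2-TZVP lie 2.0 kcal/mol apart; the sum with the median, 20.0 kcal/mol, is 0.8 kcal/mol off, within the allowance. This step does not belong to the 81 steps counted.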